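For the step `COc1ccc([C:2]#[N+:5][CH2-:3])cc1.NC(=O)[CH:6]=[CH2:7]>>COc1ccc([C:2]2=[N:5][CH2:3][C@H:6](C(N)=O)[CH2:7]2)cc1`, which bonds have to be made and broken, and what stands at the atoms that react?

The two new bonds C2-C7 and C3-C6 have to be made, and C7-C6 drops to a single bond.

As drawn, from left to right, this step is a 1,3-dipolar cycloaddition of a nitrile ylide to an alkene.

No bond is drawn as broken outright. The first molecule on the left is the nitrile ylide, with the chain C2, N5, C3 as its reacting part. C2 carries a benzene ring with a methoxy group in the para position, and a triple bond joins C2 to N5. N5 bears a formal positive charge. C3 is a methylene end with a formal negative charge. The second molecule is acrylamide. Its double bond lies between C6 and C7: C6 carries one hydrogen and the carboxamide group, whose nitrogen bears two hydrogens, and C7 is a methylene end.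

The right-hand side is one neutral molecule built on a five-membered ring that contains one nitrogen atom. The ring runs C2, N5, C3, C6, C7 and closes through C2-C7. Between C2 and N5 the drawing has a double bond, and neither N5 nor C3 bears a formal charge. C2 carries the methoxy-substituted benzene ring as its substituent outside the ring. C3 and C7 are ring methylene carbons. C6 is a stereocentre, drawn with one configuration, and its four substituents are hydrogen, the carboxamide group, C3 and C7.

All energies are electronic energies in the gas phase; only the level of the energy changes: the geometries are those of B3LYP-D3(BJ)/def2-SVP; by reaction energy is meant the difference between the separate, relaxed molecules of the two sides.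

For this step the calculation gives a reaction energy of -71.8 kcal/mol at B3LYP-D3(BJ)/def2-SVP and of -66.6 kcal/mol at B3LYP-D3(BJ)/def2-TZVP: the reaction energy shifts by +5.2 kcal/mol.

In this class, with 262 steps counted, the shift has its median at +4.9 kcal/mol; +4.1 kcal/mol to +5.8 kcal/mol holds eight of ten; this step, one of those counted, lies inside that span.

With a further step of this class in hand, add 4.9 kcal/mol to the value at B3LYP-D3(BJ)/def2-SVP, and the result estimates its reaction energy at B3LYP-D3(BJ)/def2-TZVP, give or take 0.9 kcal/mol, as far as that span reaches from the median; it is the shift's spread that the margin measures: how near either level comes to the true value is another matter.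

Worked on this step, -71.8 kcal/mol plus 4.9 kcal/mol makes -66.9 kcal/mol; the value computed at B3LYP-D3(BJ)/def2-TZVP is -66.6 kcal/mol; the difference, 0.3 kcal/mol, is inside the margin. On the same geometries the more reliable ωB97M-V/def2-TZVP gives this step a reaction energy of -77.9 kcal/mol.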